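Two bonds have to be dealt with in `C[C:4](=[NH:3])[O:7][CH2:5]/[CH:8]=[CH:2]/c1cc(F)cc(F)c1>>C[C:4]([NH:3][C@@H:2](c1cc(F)cc(F)c1)[CH:8]=[CH2:5])=[O:7]`: N3-C2 forms and O7-C5 breaks. As drawn, from left to right, this step is a [3,3]-sigmatropic rearrangement of an allylic imidate to an amide (the Overman type). Walk through the drawing with me. What does the reactant hold? C4 carries a methyl group, a double bond to N3 and a single bond to O7. O7 is bonded to the methylene carbon C5, C5 is bonded to C8, and C8 is doubly bonded to C2, which carries the difluorophenyl group. What has to happen to the rest of the chain? C4-O7 rises to a double bond and N3-C4 drops to a single bond. At the other end, C5-C8 rises to a double bond and C8-C2 drops to a single bond. In the product you find N3 bonded to C2, and C5 has become the end of a vinyl group.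

Where do all these changes meet? At the saddle point the reacting atoms N3, C4, O7, C5, C8 and C2 form a ring of six atoms, and that ring is a chair. The saddle point and the minima on both sides were optimised at B3LYP-D3(BJ)/def2-SVP, and every other level you meet here is a single point on those structures. Three questions stand open. How high is the barrier at the level of the optimisation? What does it come to at the other levels? And how large is each shift, and in which direction?

Settle the bookkeeping now: unless something else is named, an energy here is an electronic energy at B3LYP-D3(BJ)/def2-SVP in the gas phase and a barrier is counted from the reactant at its lowest located minimum. Start with the level of the optimisation, where the calculation gives a 37.8 kcal/mol barrier above the reactant at its lowest located minimum, in electronic energy at B3LYP-D3(BJ)/def2-SVP in the gas phase. And the step as a whole, from reactant to product? There you have a reaction energy that comes to -14.6 kcal/mol between the reactant and the product, each at its lowest located minimum, in electronic energy at B3LYP-D3(BJ)/def2-SVP in the gas phase.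

Now take PBE0-D3(BJ)/def2-SVP, which keeps the basis set of the optimisation and brings in another functional. On those structures it yields a 41.5 kcal/mol barrier above the reactant at its lowest located minimum, in electronic energy at PBE0-D3(BJ)/def2-SVP//B3LYP-D3(BJ)/def2-SVP in the gas phase. For the whole step you read a reaction energy that comes to -15.5 kcal/mol between the reactant and the product, each at its lowest located minimum, in electronic energy at PBE0-D3(BJ)/def2-SVP//B3LYP-D3(BJ)/def2-SVP in the gas phase. What is the shift? Set against B3LYP-D3(BJ)/def2-SVP, PBE0-D3(BJ)/def2-SVP//B3LYP-D3(BJ)/def2-SVP raises the barrier, counted from the reactant at its lowest located minimum, by 3.7 kcal/mol; both barriers are in electronic energy in the gas phase.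

The remaining level, M06-2X/def2-TZVP, changes functional and basis set at once. On the same geometries it yields a 44.8 kcal/mol barrier above the reactant at its lowest located minimum, in electronic energy at M06-2X/def2-TZVP//B3LYP-D3(BJ)/def2-SVP in the gas phase. From reactant to product you now have a reaction energy that comes to -11.6 kcal/mol between the reactant and the product, each at its lowest located minimum, in electronic energy at M06-2X/def2-TZVP//B3LYP-D3(BJ)/def2-SVP in the gas phase. And the shift this time? Set against B3LYP-D3(BJ)/def2-SVP, M06-2X/def2-TZVP//B3LYP-D3(BJ)/def2-SVP raises the barrier, counted from the reactant at its lowest located minimum, by 7.0 kcal/mol; both barriers are in electronic energy in the gas phase.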